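Student: What does "the barrier" of this allyl shift stand for, and how high is it?

Tutor: Start with the drawing, `O=C(C(F)(F)F)/[CH:8]=[CH:9]/[O:1][CH2:7][CH:6]=[CH2:5]>>O=C(C(F)(F)F)[C@H:8]([CH2:5][CH:6]=[CH2:7])[CH:9]=[O:1]`. O1 links the allyl methylene C7 to the vinyl carbon C9. C8 carries the trifluoroacetyl group, and C5 is the free end of the allyl group. C8-C5 forms and O1-C7 breaks. C9-O1 rises to a double bond and C7-C6 rises to a double bond. C8-C9 drops to a single bond and C6-C5 drops to a single bond. The reacting atoms form a ring of six atoms at the transition state, in the boat shape, with the trifluoroacetyl carbonyl group s-cis to the reacting C8-C9 double bond.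

Before any number, here is what a forecaster working from the structures alone said. The forecaster reasoned that the ether oxygen pushes into the trifluoroacetyl group and that this stabilises the reactant. It reasoned that the same group polarises the transition state and that this should bring the barrier below that of the unsubstituted ether. The forecaster expected the boat to cost something over a chair, and it thought that the s-cis arrangement adds no penalty worth counting. For the reaction energy, the forecaster argued that a new carbonyl group should make the step downhill. It reasoned that the product lacks the push-pull conjugation of the reactant, so the release of energy should be reduced.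

Now a convention is needed: energies are given in electronic energy at ωB97M-V/def2-TZVP//B3LYP-D3(BJ)/def2-SVP in the gas phase, unless something else is named, and a barrier is counted from the reactant at its lowest located minimum. For this saddle point the calculation finds a barrier in electronic energy above the reactant at its lowest located minimum at ωB97M-V/def2-TZVP//B3LYP-D3(BJ)/def2-SVP in the gas phase that comes to 37.6 kcal/mol. The blind forecast of 28.0 kcal/mol for the barrier in electronic energy above the reactant at its lowest located minimum at ωB97M-V/def2-TZVP//B3LYP-D3(BJ)/def2-SVP in the gas phase came out 9.6 kcal/mol too low. Across the whole step comes a reaction energy of -8.0 kcal/mol in electronic energy between the separate, relaxed molecules of the two sides at ωB97M-V/def2-TZVP//B3LYP-D3(BJ)/def2-SVP in the gas phase. On that second quantity, the blind forecast of -13.0 kcal/mol for the reaction energy in electronic energy between the separate, relaxed molecules of the two sides at ωB97M-V/def2-TZVP//B3LYP-D3(BJ)/def2-SVP in the gas phase came out 5.0 kcal/mol too low.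

The same saddle point carries other numbers as well: with the saddle point and the minima on both sides kept as optimised at B3LYP-D3(BJ)/def2-SVP, the barrier in electronic energy above the reactant at its lowest located minimum in the gas phase comes to 31.1 kcal/mol at B3LYP-D3(BJ)/def2-SVP, 29.9 kcal/mol at B3LYP-D3(BJ)/def2-TZVP, 38.0 kcal/mol at M06-2X/6-311+G(d,p), 39.4 kcal/mol at M06-2X/def2-TZVP and 37.6 kcal/mol at ωB97M-V/def2-TZVP. Set against the level of the geometry, in electronic energy in the gas phase, the change from B3LYP-D3(BJ)/def2-SVP to B3LYP-D3(BJ)/def2-TZVP//B3LYP-D3(BJ)/def2-SVP lowers the barrier, counted from the reactant at its lowest located minimum, by 1.2 kcal/mol. With another functional, in electronic energy in the gas phase, the change from B3LYP-D3(BJ)/def2-SVP to M06-2X/6-311+G(d,p)//B3LYP-D3(BJ)/def2-SVP raises the barrier, counted from the reactant at its lowest located minimum, by 6.9 kcal/mol. Finally, in electronic energy in the gas phase, the change from B3LYP-D3(BJ)/def2-SVP to M06-2X/def2-TZVP//B3LYP-D3(BJ)/def2-SVP raises the barrier, counted from the reactant at its lowest located minimum, by 8.3 kcal/mol.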